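What can be read off the drawing before anything is computed? The ethyl member is `CC/[N:3]=[N+:4](\C)[N-:6]C(C)=O.Cl[C:8]#[CH:2]>>CC[N:3]1[N:4](C)[N:6](C(C)=O)[C:8](Cl)=[CH:2]1`. N3 carries the ethyl group, N4 a methyl group and N6 an acetyl group, while C8 carries the chlorine and C2 a hydrogen. Two bonds form, N3-C2 and N6-C8. The product `CC[N:3]1[CH:2]=[C:8](Cl)[N:6](C(C)=O)[N:4]1C` has a ring of five atoms. In the trifluoromethyl member, `CC(=O)[N-:6]/[N+:4](C)=[N:3]/C(F)(F)F`, the trifluoromethyl group stands on N3 in place of the ethyl group. N3 is an atom that gains a bond, so the change sits directly on a reacting atom.

What should such a change do? The forecaster reasoned that the acetyl group on N6 would leave the reactivity leaning on what N3 contributes. It reasoned that the ethyl group would make N3 a better nucleophile toward C2. The forecaster argued that the trifluoromethyl group would weaken that push. The forecaster expected the ethyl member to have the lower barrier and gave a figure for the gap.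

What follows is electronic energy at ωB97M-V/def2-TZVP on geometries from B3LYP-D3(BJ)/def2-SVP in the gas phase wherever nothing else is named, with each barrier counted from the separated molecules. The blind forecast that the ethyl member would have the lower barrier holds: the barrier in electronic energy above the separated molecules at ωB97M-V/def2-TZVP//B3LYP-D3(BJ)/def2-SVP in the gas phase for the trifluoromethyl member, 16.1 kcal/mol, is higher than that for the ethyl member, 12.5 kcal/mol. The size of the effect needs its own number. The barrier in electronic energy above the separated molecules at ωB97M-V/def2-TZVP//B3LYP-D3(BJ)/def2-SVP in the gas phase of the ethyl member lies 3.6 kcal/mol below that of the trifluoromethyl member. The blind forecast of 3.0 kcal/mol for the gap by which the ethyl member would lie below the other, both barriers taken in electronic energy above the separated molecules at ωB97M-V/def2-TZVP//B3LYP-D3(BJ)/def2-SVP in the gas phase, came out 0.6 kcal/mol too small, which counts as a hit.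

What has to be known about the two transition states? By bond order is meant the Wiberg bond order in the IAO basis, by charge the IAO charge, at B3LYP-D3(BJ)/def2-SVP. The transition state is early in both members, and the two members are about the same in the mean share of their change in bond order that the two forming bonds have made and the charge on C8, all at the transition state.

The changed group stands on N3. What charge sits there at the transition state? The charge on N3 at the transition state of the ethyl member, -0.18 e, is more positive than that at the transition state of the trifluoromethyl member, -0.24 e. C2 is its partner in the new bond, and the calculation has the charge on C2 at the transition state of the ethyl member, -0.22 e, is more negative than that at the transition state of the trifluoromethyl member, -0.19 e. N6 belongs to the other new bond, and there the charge on N6 at the transition state of the trifluoromethyl member, -0.25 e, is more positive than that at the transition state of the ethyl member, -0.29 e.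

How evenly do the two new bonds change? The synchronicity at the transition state of the ethyl member, 0.93, is larger than that at the transition state of the trifluoromethyl member, 0.85. For the ethyl member, N3-C2 and N6-C8 are about equally far along at the transition state of the ethyl member.

Where does the step end? The reaction energy in electronic energy between the separate, relaxed molecules of the two sides at ωB97M-V/def2-TZVP//B3LYP-D3(BJ)/def2-SVP in the gas phase for the ethyl member, -67.6 kcal/mol, is lower than that for the trifluoromethyl member, -64.3 kcal/mol.

What of the barriers from the geometry calculation itself? The barrier in electronic energy above the separated molecules at B3LYP-D3(BJ)/def2-SVP in the gas phase for the ethyl member, 7.2 kcal/mol, is lower than that for the trifluoromethyl member, 9.9 kcal/mol.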